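`CO[B:1](OC)[CH2:5][CH:7]=[CH2:8].FC[CH:4]=[O:2]`

Take the ring of six atoms in which the bonds change, B1, C5, C7, C8, C4 and O2, in the reaction drawn as `CO[B:1](OC)[CH2:5][CH:7]=[CH2:8].FC[CH:4]=[O:2]>>CO[B:1](OC)[O:2][C@@H:4](CF)[CH2:8][CH:7]=[CH2:5]`. At the saddle point these six atoms lie roughly as in the boat form of cyclohexane. One molecule is dimethyl allylboronate: B1 carries two methoxy groups and the allyl chain, which starts at the methylene C5, runs through C7, which bears one hydrogen, and ends at the alkene's methylene end, C8. The other molecule is fluoroacetaldehyde, whose carbonyl carbon C4 bears a hydrogen and a fluoromethyl group, with O2 as the carbonyl oxygen. In one step, the carbonyl oxygen binds to boron as B1-O2 forms, C8 attacks the carbonyl carbon as C8-C4 forms, and C5-B1 breaks. In the same step, C8-C7 drops to a single bond, C7-C5 rises to a double bond, and O2-C4 drops to a single bond. The product is a borate with three oxygens on B1, and C4 is now a stereocentre that bears the allyl chain through C8, with C5 as the methylene end of the new alkene.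

We have computed 37 reactions of this reaction's class ourselves and counted them into a card (the numbers of one class's reactions, counted together); as drawn, each of them is an allylboration of an aldehyde; all of them pair 2-allyl-1,3,2-dioxaborolane with an aliphatic aldehyde, or a dimethyl allylic boronate with an aliphatic aldehyde or oxazole-2-carbaldehyde; of each the card counts the path that passes through a boat-shaped saddle point. The setting: electronic energy, ωB97M-V/def2-TZVP//B3LYP-D3(BJ)/def2-SVP, the gas phase; a barrier is measured from the separated molecules. On the card the middle eight tenths of the barriers run from 9.1 kcal/mol to 14.3 kcal/mol, around a median of 11.7 kcal/mol. The card checks itself: one member is left out and estimated by the median of the rest, and so each in turn; the mean miss is 1.8 kcal/mol, and 62% of the members are met within two kcal/mol. The other members' median gives this reaction 11.7 kcal/mol. The calculation on this reaction itself puts the barrier at 11.8 kcal/mol. That lies inside the span of the card's middle eight tenths. The estimate stands 0.1 kcal/mol too low, which is smaller than the 1.8 kcal/mol that the card errs by on the mean. At the saddle point, C8-C4: between 2.22 Å and 2.38 Å in eight of ten of the card's reactions, 2.27 Å by the card's estimate, 2.30 Å in the calculation; B1-O2: between 1.52 Å and 1.62 Å in eight of ten of the card's reactions, 1.56 Å by the card's estimate, 1.60 Å in the calculation; C5-B1: between 1.72 Å and 1.81 Å in eight of ten of the card's reactions, 1.77 Å by the card's estimate, 1.75 Å in the calculation.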